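`CC(=O)c1ccc(/[CH:9]=[CH:6]\[O:8][CH2:3][CH:1]=[CH2:4])cc1`

Start with what the drawing gives you. C9 carries a benzene ring with an acetyl group para to it, and C9 is joined to C6 by the double bond of an enol ether. C6 carries O8, and O8 carries the allyl chain C3, C1, C4, with the terminal double bond between C1 and C4.

The step as drawn is `CC(=O)c1ccc(/[CH:9]=[CH:6]\[O:8][CH2:3][CH:1]=[CH2:4])cc1>>CC(=O)c1ccc([C@@H:9]([CH2:4][CH:1]=[CH2:3])[CH:6]=[O:8])cc1`.

As drawn, from left to right, this step is a Claisen-type [3,3]-sigmatropic rearrangement of an allyl vinyl or allyl aryl ether, sulfide or amine.

C9-C4 forms and O8-C3 breaks. C6-O8 rises to a double bond and C9-C6 drops to a single bond, while C3-C1 rises to a double bond and C1-C4 drops to a single bond. C6 ends up as an aldehyde carbon, and C9 as a new stereocentre bearing the aryl ring.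

The forecaster expected conjugation with the ring on C9 to help the step. It expected the para acetyl group to add to that help. It guessed a barrier somewhat below that of the unsubstituted allyl vinyl ether. The forecaster reasoned that the fragment with O8 would be stabilised as something aldehyde-like. It expected O8-C3 to break ahead of C9-C4 forming. It expected both changes to run through a single transition state with no intermediate, in one stage. The forecaster judged the step strongly exothermic, since a carbonyl would replace an enol ether and a carbon-carbon bond would replace a carbon-oxygen bond. It expected an early transition state from that.

Now for the calculation. For the numbers, what follows is electronic energy at B3LYP-D3(BJ)/def2-SVP in the gas phase wherever nothing else is named, with each barrier counted from the minimum at the reactant end of the path. By bond order is meant the Wiberg bond order in the IAO basis.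

Where does the transition state lie? The transition state comes at 39% of the stretch of the path in which the bonds change. At that point, C9-C4 and O8-C3 are the bonds to look at: 39% into the stretch of the path in which the bonds change, the electronic energy at B3LYP-D3(BJ)/def2-SVP in the gas phase stands at 25.4 kcal/mol above the minimum at the reactant end of the path; C9-C4 is 2.47 Å long (bond order 0.25), O8-C3 is 2.01 Å long (0.37).

How high is the climb? The calculation puts it at a barrier in electronic energy above the minimum at the reactant end of the path at ωB97M-V/def2-TZVP//B3LYP-D3(BJ)/def2-SVP in the gas phase that comes to 31.4 kcal/mol. Beside it stands a barrier in electronic energy above the minimum at the reactant end of the path at B3LYP-D3(BJ)/def2-SVP in the gas phase that comes to 25.4 kcal/mol. The blind forecast of 25.0 kcal/mol for the barrier in electronic energy above the minimum at the reactant end of the path at B3LYP-D3(BJ)/def2-SVP in the gas phase was 0.4 kcal/mol too low, which counts as a hit.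

As for where the saddle sits, the blind forecast that the transition state would be early does not hold: the two forming and breaking bonds have made 43% of their change in bond order at the transition state, on average: by that measure (under 40% early, over 60% late) it is central; where it lies on the way, in per cent of the stretch, is another measure.

Do C9-C4 and O8-C3 change together or one after the other? The blind forecast that O8-C3 would change before C9-C4 along the path holds: along the path C9-C4 lags behind O8-C3. O8-C3 reaches half of its change at 32% of the stretch of the path in which the bonds change, and C9-C4 reaches half of its change at 60% of that stretch.

The blind forecast that the path would run in one stage holds: the path runs in one stage. At the transition state C9, C6, O8, C3, C1 and C4 form a ring of six atoms, a chair.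

Then look at C9-C4 and O8-C3 once more: 74% into the stretch of the path in which the bonds change, the electronic energy at B3LYP-D3(BJ)/def2-SVP in the gas phase stands at 14.8 kcal/mol above the minimum at the reactant end of the path; C9-C4 is 2.03 Å long (bond order 0.64), O8-C3 is 2.37 Å long (0.09).

At 74% of that stretch the path is not yet at its end: the energy there lies 25.5 kcal/mol above the minimum at the product end of the path. Over the whole step the calculation gives a reaction energy in electronic energy between the minima at the two ends of the path at B3LYP-D3(BJ)/def2-SVP in the gas phase that comes to -10.7 kcal/mol.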